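I start with the bonds to make and break, read off the drawing: `O=[N+]([O-])c1cccc([CH2:5][C:7][Cl:9])c1>>O=[N+]([O-])c1cccc(/[CH:5]=[CH:7]\[Cl:9])c1`. H5-C7 forms. H5-C5 breaks. The step drawn here, read from left to right, is a 1,2-shift of hydrogen in a singlet carbene.

Now the atoms around those bonds. C5 carries the ring with its nitro group, H5 and a second hydrogen. C7 carries Cl9 and no hydrogen at all. C5 and C7 are direct neighbours, so H5 has to travel from one carbon to the next. In the product, C5-C7 rises to a double bond.

That leaves me with open questions. Where does H5 stand at the transition state? How far has each bond come there? Which way does charge go? How high is the climb, and where does the step end?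

I take the geometry now. The optimised structure has 1.36 Å for H5-C7 and 1.28 Å for H5-C5 at the transition state. For comparison, I note an H5-C5 distance of 1.11 Å at the reactant end of the path, and I note an H5-C7 distance of 1.09 Å at the product end of the path.

Distances alone leave the bonding open, so I turn to bond orders. Bond orders are Wiberg bond orders in the IAO basis and charges are IAO charges, at B3LYP-D3(BJ)/def2-SVP. The transition state holds an H5-C7 bond order of 0.40 at the transition state and an H5-C5 bond order of 0.49. H5-C7 has covered 41% of the way to its product bond order, and H5-C5 has covered 45% of the way to its product bond order. On average the two forming and breaking bonds stand at 43% of their change in bond order, and this is a central transition state. The path runs in one stage, with a synchronicity of 0.95 at the transition state.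

What about the carbon framework and the chlorine? I find a C5-C7 bond order of 1.42 at the transition state and a C7-Cl9 bond order of 1.11.

Next, the charges, each atom at both points. For C5 I have a charge of -0.27 e on C5 at the reactant end of the path and a charge of -0.15 e on C5 at the transition state. For C7 I have a charge of -0.15 e on C7 at the reactant end of the path and a charge of -0.26 e on C7 at the transition state. For H5 I have a charge of 0.19 e on H5 at the reactant end of the path and a charge of 0.25 e on H5 at the transition state.

Only now do I ask for energies. Unless something else is named, an energy here is an electronic energy at ωB97X-D/def2-SVP on geometries from B3LYP-D3(BJ)/def2-SVP in the gas phase, and a barrier is counted from the minimum at the reactant end of the path. The calculation gives a barrier of 10.7 kcal/mol in electronic energy above the minimum at the reactant end of the path at ωB97X-D/def2-SVP//B3LYP-D3(BJ)/def2-SVP in the gas phase. And the end of the step? I arrive at a reaction energy in electronic energy between the minima at the two ends of the path at ωB97X-D/def2-SVP//B3LYP-D3(BJ)/def2-SVP in the gas phase that comes to -63.1 kcal/mol.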